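In `O=[C:1](O)[CH3:5].O[OH:6]>>[CH4:5].O=[C:1](O)[O:6]O` the bonds to be made are C5-H6 and C1-O6, and the bonds to be broken are O6-H6 and C5-C1. The steps classed with this one are steps that start from two molecules, taken from a public data set and computed anew; they share one pattern of bonds with it: a carbon-hydrogen bond forms, a carbon-oxygen bond forms, a carbon-carbon bond breaks and a hydrogen-oxygen bond breaks. Of a structure only the changing bonds, and which of them have an atom in common, decide on membership; 10 non-hydrogen atoms is the largest member's size. Acetic acid, `O=[C:1](O)[CH3:5]`, supplies two of the reacting atoms: the carboxyl carbon C1 and the methyl carbon C5. Besides C5, C1 bears a doubly bonded oxygen and a hydroxyl group; besides C1, C5 bears three hydrogens. Hydrogen peroxide, `O[OH:6]`, supplies the other two reacting atoms, O6 and H6. O6 bears H6 and a second oxygen, and that second oxygen carries the remaining hydrogen of the molecule. Both reactants are neutral as drawn, and neither contains a ring. H6 changes its partner from O6 to C5, and C1 changes its partner from C5 to O6. At the saddle point C5, H6, O6 and C1 form a ring of four atoms. One product is methane, `[CH4:5]`, in which C5 bears four hydrogens, the former H6 among them. The other product, `O=[C:1](O)[O:6]O`, contains the new C1-O6 bond: C1 bears the doubly bonded oxygen, the hydroxyl group and O6, and O6 bears C1 and the second peroxide oxygen. In this class two molecules meet at the saddle point; level, geometries and harmonic frequencies: B3LYP-D3(BJ)/def2-SVP; ideal gases, 298.15 K, 1 atm each; barriers count from the separated molecules. Three terms lead from the electronic barrier to the free energy of activation: zero-point energy, thermal enthalpy, and minus the temperature times the entropy, each as a change. The electronic barrier of this step, 68.1 kcal/mol, becomes 76.7 kcal/mol in free energy: the correction amounts to +8.6 kcal/mol. At the saddle point the two partners travel and tumble as one body; the free motion that is lost shows in the entropy term, +12.1 kcal/mol by itself. In the 66 steps counted for this class the median correction is +7.8 kcal/mol, four in five from +6.5 kcal/mol to +9.8 kcal/mol; this step's correction lies inside that range. Adding 7.8 kcal/mol to the electronic barrier of each of these steps gave the one in free energy to within 2.0 kcal/mol in at least four cases in five: the margin to keep. Applied here the rule yields 75.9 kcal/mol, the calculation 76.7 kcal/mol; that leaves 0.8 kcal/mol, which is inside the margin.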